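When these two molecules join, how far have the new bonds come at the top of the climb, and how much does reaching that top cost?

The step as drawn is `COC(=O)[N:6]=[N+:4]=[N-:5].Fc1c(F)c(F)c([C:8]#[CH:1])c(F)c1F>>COC(=O)[n:6]1[n:4][n:5][c:8](-c2c(F)c(F)c(F)c(F)c2F)[cH:1]1`. As drawn, from left to right, this step is a 1,3-dipolar cycloaddition of an azide to an alkyne. Partner A is `COC(=O)[N:6]=[N+:4]=[N-:5]`, which bears N4, N5 and N6, and partner B is `[CH:1]#[C:8]c1c(F)c(F)c(F)c(F)c1F`, which bears C1 and C8.

Which bonds have to form, and which have to break? Start from the atoms at the reacting ends. N6 carries the ester group, and N5 is the open end of the nitrogen chain, with N4 between them. C1 carries a hydrogen, and C8 carries the ring with five fluorine atoms. Two bonds form, N6-C1 and N5-C8, and none breaks. The product holds a ring of five atoms. The ester group stands at one new bond, the fluorinated ring at the other. What do the two look like at the transition state?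

The optimised saddle point carries a single imaginary frequency of 385i cm-1. Its geometry has lengths of 2.10 Å for N6-C1 and 2.28 Å for N5-C8 at the transition state. At the close of the path the ring has N6-C1 measuring 1.37 Å at the product end of the path and N5-C8 measuring 1.38 Å.

Distance alone leaves open how much bonding has built up, so the next question is how far each bond has changed. Here the bond orders are of Wiberg's kind, in the IAO basis and the charges are IAO charges, at B3LYP-D3(BJ)/def2-SVP. The transition state has a bond order of 0.31 for N6-C1 at the transition state and a bond order of 0.26 for N5-C8. N6-C1 has made 25% of its change in bond order, and N5-C8 has made 21% of its change in bond order. At the transition state, N6-C1 and N5-C8 are about equally far along. The chain of partner A and the alkyne link of partner B show, in the same structure, a bond order of 2.21 for N4-N5 at the transition state and a bond order of 2.48 for C1-C8.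

Where does this structure lie between reactant and product? This is an early transition state, and the path runs in one stage.

Reaching that shape means bending both molecules away from their relaxed forms. What does each pay? For the energies from here on, energies are given in free energy (low modes after Grimme, 1 M) at ωB97M-V/def2-TZVP//B3LYP-D3(BJ)/def2-SVP in the gas phase and a barrier is counted from the complex of the two partners, unless something else is named. The electronic distortion energy of partner A at B3LYP-D3(BJ)/def2-SVP in the gas phase, 19.4 kcal/mol, is larger than that of partner B, 7.9 kcal/mol. Set against this is an electronic interaction energy of -12.7 kcal/mol between the two distorted partners at the transition state at B3LYP-D3(BJ)/def2-SVP in the gas phase.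

Does either partner hand electrons to the other? Two orbital gaps bear on this, and the gap from the HOMO of partner A to the LUMO of partner B at B3LYP-D3(BJ)/def2-SVP, 6.3 eV, is larger than the gap from the HOMO of partner B to the LUMO of partner A at B3LYP-D3(BJ)/def2-SVP, 5.7 eV. At the transition state itself, the calculation has a net charge of 0.00 e on partner A at the transition state and a net charge of 0.00 e on partner B at the transition state.

How high, then, is the climb? The calculation arrives at a 27.6 kcal/mol barrier at ωB97M-V/def2-TZVP//B3LYP-D3(BJ)/def2-SVP in the gas phase, in free energy (low modes after Grimme, 1 M), above the complex of the two partners. And where does the step end? The path closes with a reaction energy of -53.9 kcal/mol at ωB97M-V/def2-TZVP//B3LYP-D3(BJ)/def2-SVP in the gas phase, in free energy (low modes after Grimme, 1 M), between the minima at the two ends of the path.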